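In `CC(=O)N(C)[C:6](=[CH2:9])[CH-:4][N+:7](C)=[CH2:5]>>CC(=O)N(C)[C:6]1=[CH:4][N:7](C)[CH2:5][CH2:9]1` one bond has to be made, C5-C9, and none has to be broken outright; C6-C9 drops to a single bond, N7-C5 drops to a single bond, and C4-C6 rises to a double bond. The reactant is an open chain of five atoms, running C9, C6, C4, N7, C5, and it is drawn with separated formal charges. N7 bears the positive charge and C4 the negative one. Besides its place in the chain, N7 carries a methyl group, and its double bond leads to C5, a methylene end with two hydrogens. C4 bears a single hydrogen and stands between N7 and C6. C6 is double-bonded to C9, the second methylene end. The one substituent on the reacting chain apart from that methyl group sits on C6: an amide nitrogen that bears a methyl group and an acetyl group. The product is neutral and holds a new five-membered ring. In that ring C5 and C9 are methylene groups, each joined to the other, while N7 and C4 now carry no charge.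

A card (the numbers of one class's reactions, counted together) of this reaction's class rests on 49 reactions that we have computed ourselves; each is, as drawn, a 1,5-electrocyclisation of a C-vinyl azomethine ylide; all of them start from an N-methyl azomethine ylide with a CH2 end and a 1-substituted vinyl group on its other carbon, or an azomethine ylide with a CH2 end and a prop-1-en-2-yl group on its other carbon and a carbon group on nitrogen. The setting: electronic energy, ωB97M-V/def2-TZVP//B3LYP-D3(BJ)/def2-SVP, the gas phase; a barrier is measured from the minimum at the reactant end of the path. The card's barriers have a median of 8.8 kcal/mol; eight of ten lie between 7.5 kcal/mol and 10.5 kcal/mol. On its own members, one left out at a time, the card's estimate errs by 1.0 kcal/mol on the mean and stays within two kcal/mol for 88% of them. This reaction's own estimate, made without it, is 8.8 kcal/mol. The barrier that the calculation finds for this reaction is 8.8 kcal/mol. Among the card's barriers this one lies inside the span that holds eight of ten. Estimate and calculation agree to the tenth, where the card's mean error is 1.0 kcal/mol. At the saddle point, C5-C9: between 2.43 Å and 2.54 Å in eight of ten of the card's reactions, 2.50 Å by the card's estimate, 2.45 Å in the calculation.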